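What can be trusted before any calculation is the drawing: `[CH:2]#[N+:8][CH2-:9].COC(OC)[CH:4]=[C:7](C)C>>COC(OC)[C@@H:4]1[CH:2]=[N:8][CH2:9][C:7]1(C)C`. The partner `[CH:2]#[N+:8][CH2-:9]` meets the double bond of an alkene; C2-C4 and C9-C7 form, C2-N8 drops from a triple to a double bond, and C4-C7 drops to a single bond. The product `COC(OC)[C@@H:4]1[CH:2]=[N:8][CH2:9][C:7]1(C)C` holds a five-membered ring. Which groups sit on the reacting atoms? C7 carries two methyl groups in both reactions. C4 carries one hydrogen and the group that varies. In the dimethoxymethyl member that group is a carbon bearing two methoxy groups, `COC(C=C(C)C)OC`; in the isobutyl member it is a branched alkyl chain, `CC(C)=CCC(C)C`. The varied group thus sits directly on an atom that gains a bond.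

What should such a group do to the barrier? The structures alone can offer only an expectation. The forecaster reasoned that anything pulling electron density from the double bond would lower the barrier. It reasoned that the two oxygens of the dimethoxymethyl group would pull density in this way, while the isobutyl group would do nothing to help. The forecaster expected the oxygen lone pairs to sit near the dipole framework and add a little electrostatic stabilization. It judged that branching right at the atom attached to C4 would count against the dimethoxymethyl member, but that this penalty would weigh less than those advantages. The forecaster concluded that the dimethoxymethyl member would have the lower barrier, and it guessed a size for the gap.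

Unless something else is named, barriers are counted from the separated molecules and given in electronic energy, in the gas phase, at ωB97M-V/def2-TZVP//B3LYP-D3(BJ)/def2-SVP. On the direction, the blind forecast that the dimethoxymethyl member would have the lower barrier holds: the barrier in electronic energy above the separated molecules at ωB97M-V/def2-TZVP//B3LYP-D3(BJ)/def2-SVP in the gas phase for the dimethoxymethyl member, 10.0 kcal/mol, is lower than that for the isobutyl member, 12.0 kcal/mol. The blind forecast of 1.5 kcal/mol for the gap by which the dimethoxymethyl member would lie below the other, both barriers taken in electronic energy above the separated molecules at ωB97M-V/def2-TZVP//B3LYP-D3(BJ)/def2-SVP in the gas phase, came out 0.5 kcal/mol too small, which counts as a hit. Read from one member to the other, the barrier in electronic energy above the separated molecules at ωB97M-V/def2-TZVP//B3LYP-D3(BJ)/def2-SVP in the gas phase of the isobutyl member lies 2.0 kcal/mol above that of the dimethoxymethyl member.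

A gap in energy leaves the bonds still to be examined. What has to be known next is the state of the two new bonds at the saddle point. By bond order is meant the Wiberg bond order in the IAO basis, at B3LYP-D3(BJ)/def2-SVP. The varied group stands on C4. The bond to look at next is C2-C4, beside C9-C7 at the other alkene carbon. How do the two stand in the dimethoxymethyl member? C2-C4 and C9-C7 are about equally far along at the transition state of the dimethoxymethyl member. And with the isobutyl group on C4? At the transition state of the isobutyl member, C2-C4 and C9-C7 are about equally far along. A sceptic still wants the two members set side by side: how much of its change has each bond made, and how evenly? The two members are about the same in the mean share of their change in bond order that the two forming bonds have made, the share of its change in bond order that C2-C4 has made, the share of its change in bond order that C9-C7 has made and the synchronicity, all at the transition state. Where on the path does the saddle point stand? The transition state is early in both members. And where does the step end, once the ring is closed? The reaction energy in electronic energy between the separate, relaxed molecules of the two sides at ωB97M-V/def2-TZVP//B3LYP-D3(BJ)/def2-SVP in the gas phase for the dimethoxymethyl member, -74.7 kcal/mol, is lower than that for the isobutyl member, -73.5 kcal/mol. One question remains: what does the level used for the geometries say about the barriers? The barrier in electronic energy above the separated molecules at B3LYP-D3(BJ)/def2-SVP in the gas phase for the dimethoxymethyl member, 7.1 kcal/mol, is lower than that for the isobutyl member, 9.3 kcal/mol.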